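On seeing `COC[NH2+:3][BH3-:4].C[C:9](CC(F)(F)F)=[O:5]>>COC[NH:3][BH2:4].C[C@@H:9](CC(F)(F)F)[OH:5]`, the forecaster thought of a hydride and a proton: H4 would move from boron to C9, and H3 would move from nitrogen to O5. As drawn, from left to right, this step is a transfer of two hydrogens from an amine borane to a carbonyl group. Partner A is `[BH3-:4][NH2+:3]COC`, which bears H3, N3, B4 and H4, and partner B is `C[C:9](=[O:5])CC(F)(F)F`, which bears O5 and C9. As drawn, N3 bears two hydrogens, one of them H3, together with a methoxymethyl group and B4. B4 bears three hydrogens, one of them H4. C9 is double-bonded to O5 and also bears a methyl group and a methylene group, and that methylene group carries the trifluoromethyl group. In the drawing, H3-O5 and H4-C9 form, while H3-N3 and B4-H4 break.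

The forecaster reasoned that the methoxymethyl group should make H3-N3 more acidic and the proton's passage easier. It reasoned that the same group should slightly weaken the hydridic character of the boron-bound hydrogens. The forecaster thought that the trifluoromethyl group should draw density away and make C9 more electrophilic. The forecaster concluded that the barrier should stand below that of a plain ketone. For the geometry, the hydride transfer was expected to be the more advanced event because B4-H4 should be the weaker bond and the approaching proton should ease the charge growing on oxygen. The forecaster expected B4-H4 to be clearly stretched and H3-N3 to be only modestly lengthened. It pictured the proton still mostly on nitrogen. The forecaster judged the hydride to be roughly halfway across with the proton lagging. It concluded that the transition state should lie between the extremes and be central.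

Energies are given in electronic energy at ωB97M-V/def2-TZVP//B3LYP-D3(BJ)/def2-SVP in the gas phase and a barrier is counted from the separated molecules, unless something else is named. The path has a single stage, and its saddle point carries a single imaginary frequency of 656i cm-1. Across the step as a whole, the calculation gives a -21.0 kcal/mol reaction energy at ωB97M-V/def2-TZVP//B3LYP-D3(BJ)/def2-SVP in the gas phase, in electronic energy, between the separate, relaxed molecules of the two sides. The climb to the saddle point comes out as a barrier of 5.1 kcal/mol at ωB97M-V/def2-TZVP//B3LYP-D3(BJ)/def2-SVP in the gas phase, in electronic energy, above the separated molecules. The blind forecast of 23.0 kcal/mol for the barrier in electronic energy above the separated molecules at ωB97M-V/def2-TZVP//B3LYP-D3(BJ)/def2-SVP in the gas phase was 17.9 kcal/mol too high.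

For the hydrogen leaving boron, the optimised structures have B4-H4 at 1.23 Å at the reactant end of the path, then B4-H4 at 1.39 Å at the transition state. The forecast of 1.38 Å for B4-H4 was 0.01 Å too short, which counts as a hit. On the nitrogen side, the path has H3-N3 at 1.03 Å at the reactant end of the path, then H3-N3 at 1.14 Å at the transition state. The forecast of 1.15 Å for H3-N3 was 0.01 Å too long, which counts as a hit. On the carbonyl side, the saddle point has H3-O5 at 1.38 Å and H4-C9 at 1.36 Å. The finished bonds come to H3-O5 at 0.97 Å at the product end of the path and H4-C9 at 1.11 Å.

The electronic structure of the saddle point comes next. Bond orders are Wiberg bond orders in the IAO basis and charges are IAO charges, at B3LYP-D3(BJ)/def2-SVP. On the carbonyl side, the bond order of H4-C9 at the transition state, 0.45, is larger than that of H3-O5, 0.28. On the side of partner A, the bond order of B4-H4 at the transition state, 0.48, is smaller than that of H3-N3, 0.60. The two heavy-atom bonds on the list stand with a C9-O5 bond order of 1.34 at the transition state and a B4-N3 bond order of 0.91. For the frontier orbitals, the gap from the HOMO of partner B to the LUMO of partner A at B3LYP-D3(BJ)/def2-SVP, 7.8 eV, is larger than the gap from the HOMO of partner A to the LUMO of partner B at B3LYP-D3(BJ)/def2-SVP, 6.4 eV. Between the two molecules, partner A has given up 0.29 e of charge at the transition state, and partner B has taken up 0.29 e of charge at the transition state.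

How far has each bond come? B4-H4 has made 50% of its change in bond order at the transition state, and H4-C9 has made 48% of its change in bond order. On the proton's route, H3-N3 has made 29% of its change in bond order, and H3-O5 has made 29% of its change in bond order. On average the four forming and breaking bonds stand at 39% of their change in bond order. The blind forecast that the transition state would be central does not hold: this is an early transition state.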